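`[H]/[N:4]=[C:3](\C)C[CH:6](O)[CH:7](C)[NH2:2]`

Six atoms, C3, N4, H2, N2, C7 and C6, make up the ring in which the bonds change at the saddle point of `[H]/[N:4]=[C:3](\C)C[CH:6](O)[CH:7](C)[NH2:2]>>C[C:3]1([NH2:4])C[CH:6]1O.[H]/[N:2]=[CH:7]\C`. The steps classed with this one are steps that start from one molecule, taken from two public data sets and computed anew; they share one pattern of bonds with it: a carbon-carbon bond forms, a hydrogen-nitrogen bond forms, a carbon-carbon bond breaks, a hydrogen-nitrogen bond breaks, a carbon-nitrogen single bond becomes a double bond and a carbon-nitrogen double bond becomes a single bond. The class takes in which changing bonds share an atom and leaves out all else in a structure; in size the members go up to 10 non-hydrogen atoms.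

The reactant `[H]/[N:4]=[C:3](\C)C[CH:6](O)[CH:7](C)[NH2:2]` is one open chain of six carbons, with a methyl group at each end, and it carries three groups containing a heteroatom: an imine, a hydroxyl group and an amine. C3 bears one of the methyl groups and a double bond to N4, and N4 bears a single hydrogen. A methylene group links C3 to C6. C6 bears the hydroxyl group and a hydrogen, and it is bonded to C7. C7 bears the other methyl group, a hydrogen and the amino group of N2, and H2 is one of the two hydrogens on N2. No atom in the drawn structures carries a formal charge.

One molecule goes in and two come out. C6-C7 breaks and C6-C3 forms, while N2-H2 breaks and N4-H2 forms. C7-N2 rises to a double bond and C3-N4 drops to a single bond. New in `C[C:3]1([NH2:4])C[CH:6]1O` is a cyclopropane ring of C3, C6 and the methylene carbon, with C3 bearing the methyl group and the amino group of N4, and C6 bearing the hydroxyl group. The second product, `[H]/[N:2]=[CH:7]\C`, is a new imine, with a hydrogen on N2 and a methyl group and a hydrogen on C7.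

Both barriers count from the minimum at the reactant end of the path, at B3LYP-D3(BJ)/def2-SVP, with geometries and harmonic frequencies of that level, as an ideal gas at 298.15 K and 1 atm; in this class one molecule passes through the saddle point. The Gibbs free energy of activation is the electronic barrier plus the changes in zero-point energy and thermal enthalpy, plus the entropy term, which is minus the temperature times the change in entropy. The electronic barrier of this step, 70.1 kcal/mol, becomes 66.6 kcal/mol in free energy: the correction amounts to -3.5 kcal/mol. Over 39 counted steps of the class: a median correction of -3.1 kcal/mol, -4.5 kcal/mol to -2.0 kcal/mol for four in five; this step's correction lies inside that range. Taking 3.1 kcal/mol off the electronic barrier of each of these steps gave the one in free energy to within 1.4 kcal/mol in at least four cases in five: the margin to keep. The rule's answer for this step is 67.0 kcal/mol, the calculated barrier 66.6 kcal/mol; they part by 0.4 kcal/mol: inside the margin. With the geometries unchanged, a better level, ωB97M-V/def2-TZVP, gives this step an electronic barrier of 80.2 kcal/mol.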